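As drawn, the phenyl member is `c1ccc([C:1]#[N+:6][CH2-:4])cc1.C/[CH:2]=[CH:5]\C(F)(F)F>>C[C@@H:2]1[CH2:4][N:6]=[C:1](c2ccccc2)[C@@H:5]1C(F)(F)F` and the hydrogen member is `[CH:1]#[N+:6][CH2-:4].C/[CH:2]=[CH:5]\C(F)(F)F>>C[C@H:2]1[CH2:4][N:6]=[CH:1][C@H:5]1C(F)(F)F`. In both, C1 is bonded to N6, and N6 is bonded to the methylene end C4. On the alkene, C2 carries a methyl group and C5 carries a trifluoromethyl group. The two reactions differ only in what stands on C1: a phenyl group or a hydrogen. C1 is itself a reacting atom. C1-C5 forms, and C4-C2 forms as well.

What should a phenyl group do in that place? From the structures one would expect the ring to conjugate with the nitrile ylide and spread its electron density. The forecaster reasoned that this would weaken the interaction with the empty orbital of the alkene. The forecaster argued that a phenyl group on C1 would also hamper the approach to C5 and its trifluoromethyl group. The forecaster expected the hydrogen member to have the lower barrier, and it guessed the size of the gap as well.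

The setting, unless another is named: electronic energy, ωB97M-V/def2-TZVP//B3LYP-D3(BJ)/def2-SVP, the gas phase, with a barrier measured from the separated molecules. On the ranking of the two members: the blind forecast that the hydrogen member would have the lower barrier does not hold: the barrier in electronic energy above the separated molecules at ωB97M-V/def2-TZVP//B3LYP-D3(BJ)/def2-SVP in the gas phase for the phenyl member, 3.2 kcal/mol, is lower than that for the hydrogen member, 5.1 kcal/mol.

How far apart do the two members stand? In the calculation, the barrier in electronic energy above the separated molecules at ωB97M-V/def2-TZVP//B3LYP-D3(BJ)/def2-SVP in the gas phase of the phenyl member lies 1.9 kcal/mol below that of the hydrogen member. As for the size of that separation, the blind forecast of 4.0 kcal/mol for the gap by which the hydrogen member would lie below the other, both barriers taken in electronic energy above the separated molecules at ωB97M-V/def2-TZVP//B3LYP-D3(BJ)/def2-SVP in the gas phase, came out 5.9 kcal/mol too large.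

Where on the path does each saddle point stand? Charges are IAO charges and bond orders are Wiberg bond orders in the IAO basis, at B3LYP-D3(BJ)/def2-SVP. The transition state is early in both members.

The varied group stands on C1. The next bond to ask about is C1-C5, beside its partner C4-C2. C4-C2 and C1-C5 are about equally far along at the transition state of the phenyl member, and at the transition state of the hydrogen member, C4-C2 and C1-C5 are about equally far along.

How evenly do the two bonds change? The optimised structures have a synchronicity of 0.89 at the transition state of the phenyl member and a synchronicity of 0.94 at the transition state of the hydrogen member.

What charge does the carbon bearing the group hold? The charge on C1 at the transition state of the hydrogen member, -0.10 e, is more negative than that at the transition state of the phenyl member, 0.04 e. Beyond C1, the two members are about the same in the mean share of their change in bond order that the two forming bonds have made, the charge on C4, the charge on C5 and the charge on C2, all at the transition state.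

Where does the step end? Both paths close on the drawn ring, and the reaction energy in electronic energy between the separate, relaxed molecules of the two sides at ωB97M-V/def2-TZVP//B3LYP-D3(BJ)/def2-SVP in the gas phase for the hydrogen member, -76.9 kcal/mol, and that for the phenyl member, -77.9 kcal/mol, are about the same.

One pair of barriers remains. The barrier in electronic energy above the separated molecules at B3LYP-D3(BJ)/def2-SVP in the gas phase for the hydrogen member, 1.8 kcal/mol, is higher than that for the phenyl member, -1.5 kcal/mol.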